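The 3-fluorophenyl member: `[CH2:5]=[O+:2][O-:3].Fc1cccc([CH:9]=[CH2:7])c1>>Fc1cccc([C@H:9]2[O:3][O:2][CH2:5][CH2:7]2)c1`

The dimethylcarbamoyl member: `[CH2:5]=[O+:2][O-:3].CN(C)C(=O)[CH:9]=[CH2:7]>>CN(C)C(=O)[C@H:9]1[O:3][O:2][CH2:5][CH2:7]1`

The pair shown is made of two reactions of a single class: from left to right as drawn, a 1,3-dipolar cycloaddition of a carbonyl oxide to an alkene each time.

One group differs between the two reactions: the substituent on C9, which is 3-fluorophenyl in the 3-fluorophenyl member and dimethylcarbamoyl in the dimethylcarbamoyl member. Each left-hand side holds two separate molecules. One is the carbonyl oxide, identical in both members, with C5 doubly bonded to O2, O2 bonded to O3, a formal plus charge on O2 and a formal minus charge on O3. The other is the alkene, with a double bond between C7 and C9 and C7 as a methylene end. Each right-hand side is one molecule, built on a five-membered ring of three carbons and two adjacent oxygens. For both members, C5-C7 and O3-C9 are the new bonds. C5-O2 drops to a single bond, and so does C7-C9. The formal charges are gone. The changed group stands directly on C9, an atom whose bonds change: on an alkene carbon on the left, on the ring carbon between O3 and C7 on the right. In the 3-fluorophenyl member a benzene ring carbon is the atom bonded to C9, with fluorine meta to that bond. In the dimethylcarbamoyl member it is the carbonyl carbon, which also carries the dimethylamino nitrogen.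

For both members the reaction energy is taken between the separate, relaxed molecules of the two sides, right-hand side less left-hand side; the reaction energies compared are electronic ones, for the gas phase; the same structures, those optimised at B3LYP-D3(BJ)/def2-SVP, are used at both levels; reaction energies are ranked with their signs, the more negative being the lower, and not ranked at 1.0 kcal/mol or less apart. The 3-fluorophenyl member has a reaction energy of -70.1 kcal/mol at M06-2X/def2-TZVP, the dimethylcarbamoyl member one of -72.3 kcal/mol; the two differ by 2.2 kcal/mol, with the dimethylcarbamoyl member the lower. At ωB97M-V/def2-TZVP, -70.3 kcal/mol is computed as the reaction energy of the 3-fluorophenyl member, -72.0 kcal/mol as that of the dimethylcarbamoyl member: the dimethylcarbamoyl member is lower in reaction energy by 1.7 kcal/mol. Subtracting the 3-fluorophenyl member's reaction energy from the dimethylcarbamoyl member's gives the energy of a formal exchange: the dimethylcarbamoyl member's reaction forwards, the 3-fluorophenyl member's backwards. The 3-fluorophenyl member's reaction energy shifts by -0.2 kcal/mol between M06-2X/def2-TZVP and ωB97M-V/def2-TZVP; the dimethylcarbamoyl member's shifts by +0.3 kcal/mol; the difference was -2.2 kcal/mol and becomes -1.7 kcal/mol: a change of 0.5 kcal/mol. From 175 reactions of this class 196 pairs were formed and counted: by size, reaction energies shift by 0.3 kcal/mol in the median and differences change by 0.3 kcal/mol; eight in ten differences change by no more than 0.5 kcal/mol; 128 pairs can be ranked at M06-2X/def2-TZVP, and at ωB97M-V/def2-TZVP the ranking is unchanged in 121, reversed in none and lost, as too close, in 7; this pair was itself counted. Looking ahead to the next pair of this class, take the difference as it stands at M06-2X/def2-TZVP and use that value at ωB97M-V/def2-TZVP: eight pairs out of ten stay within 0.5 kcal/mol; the ranking is kept in 121 of 128 ranked pairs; in this class one reaction energy alone shifts no more than a difference changes: 0.3 kcal/mol against 0.3 kcal/mol in the median; what is measured is the change of level, not the error of either level. For this pair the rule is off by 0.5 kcal/mol, a miss within the 0.5 kcal/mol that covers eight pairs in ten; and the dimethylcarbamoyl member keeps the lower reaction energy from M06-2X/def2-TZVP to ωB97M-V/def2-TZVP.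

How often such an estimate holds was counted on some computed cases of the class; for further cases it may hold less often.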